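`C[C@@H:1]1[CH:6]=[C:4](Br)[CH2:9][C:3](=O)[O:8]1>>C/[CH:1]=[CH:6]/[C:4](Br)=[CH2:9].O=[C:3]=[O:8]`

`C[C@@H:1]1[CH:6]=[C:4](C(F)(F)F)[CH2:9][C:3](=O)[O:8]1>>C/[CH:1]=[CH:6]/[C:4](C(F)(F)F)=[CH2:9].O=[C:3]=[O:8]`

Taken from left to right as drawn, each of the two reactions is a retro-hetero-Diels-Alder loss of carbon dioxide from a 3,6-dihydro-2-pyranone to a diene.

The single change between the two structures is the group on C4: a bromine atom in the bromo member, a trifluoromethyl group in the trifluoromethyl member. On the left-hand side of each reaction stands one molecule, a six-membered ring with one oxygen in it. Read round that ring, the atoms are C1, which bears the methyl group, then C6, C4, C9, C3, which bears the carbonyl oxygen, and O8. On the right-hand side stand two molecules, an open-chain diene and carbon dioxide. The same changes apply to both members. C9-C3 breaks and C1-O8 breaks. C9-C4 and C6-C1 each rise to a double bond, and these are the two double bonds of the diene. O8-C3 rises to a double bond in carbon dioxide. C4-C6 drops to a single bond, the link between the two double bonds of the diene. The changed group sits directly on C4 on both sides, an atom whose bonds change: in the ring C4 has its double bond to C6, and in the diene its double bond to C9. C9, where C9-C3 breaks, is a neighbour of C4. C1-O8 is further off, with C6 between C4 and C1.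

The structures of reactants and products were optimised once, at B3LYP-D3(BJ)/def2-SVP, and both levels use them; gas phase and electronic energy are common to the four reaction energies; both reaction energies are defined alike: the difference between the separate, relaxed molecules of the two sides, with the left-hand side subtracted; lower means further towards the negative; at 1.0 kcal/mol or less apart, two reaction energies are too close to call. At M06-2X/def2-TZVP, 1.6 kcal/mol is computed as the reaction energy of the bromo member, 2.5 kcal/mol as that of the trifluoromethyl member; neither is named as the lower, since 0.9 kcal/mol is too close to call. The bromo member has a reaction energy of 2.1 kcal/mol at ωB97M-V/def2-TZVP, the trifluoromethyl member one of 3.4 kcal/mol; the bromo member's reaction energy is the lower of the two, by 1.3 kcal/mol. The difference, the trifluoromethyl member's reaction energy less the bromo member's, is what a formal exchange would cost or give: the trifluoromethyl member's reaction forwards together with the bromo member's backwards. Between M06-2X/def2-TZVP and ωB97M-V/def2-TZVP the shifts in reaction energy are +0.5 kcal/mol for the bromo member, +0.9 kcal/mol for the trifluoromethyl member; the difference reads +0.9 kcal/mol at M06-2X/def2-TZVP and +1.3 kcal/mol at ωB97M-V/def2-TZVP and so changes by 0.4 kcal/mol. In this class, where 387 pairs of 306 reactions are counted, the median sizes are 0.3 kcal/mol for the shift of a reaction energy and 0.3 kcal/mol for the change of a difference; in eight pairs out of ten the change stays at 0.6 kcal/mol or less; ranking is possible at M06-2X/def2-TZVP for 272 pairs: at ωB97M-V/def2-TZVP the ranking comes out the same in 255, opposite in none, too close to call in 17; the pairs counted for the class include this pair. In the case of one more pair from this class, the difference at M06-2X/def2-TZVP serves as the estimate at ωB97M-V/def2-TZVP, to within 0.6 kcal/mol eight times out of ten; the ranking is kept in 255 of 272 ranked pairs; for a single reaction energy the median shift, 0.3 kcal/mol, is not above the 0.3 kcal/mol by which a difference changes; agreement between the two settings is counted; the accuracy of either level is a separate matter. This pair's own difference changes by 0.4 kcal/mol between the two settings, within the rule's 0.6 kcal/mol; and a ranking is possible at ωB97M-V/def2-TZVP (the bromo member lower) but not at M06-2X/def2-TZVP.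

How often such an estimate holds was counted on some computed cases of the class; for further cases it may hold less often.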